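Which number is "the barrier" of the step `FC(F)(F)c1ccc([N:5]=[N+:6]=[N-:7])cc1.C/[CH:3]=[CH:4]\CC#N>>C[C@H:3]1[N:5](c2ccc(C(F)(F)F)cc2)[N:6]=[N:7][C@H:4]1CC#N`?

Two bonds have to be made, N5-C3 and N7-C4, and the drawing shows no bond that breaks outright. N5 is the nitrogen that carries the aryl ring with the trifluoromethyl group, C3 bears the methyl group, and C4 bears the cyanomethyl group. C3-C4 drops to a single bond. N5-N6 drops to a single bond. The product holds a ring of five atoms: C3, N5, N6, N7 and C4. As drawn, from left to right, this step is a 1,3-dipolar cycloaddition of an azide to an alkene.

How high does the saddle point between these two ends stand? What becomes of that height when one kind of energy replaces another? And what becomes of it when other levels are applied to the same geometries?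

For what comes now, unless the sentence names something else, read every energy as electronic energy at ωB97M-V/def2-TZVP on geometries from B3LYP-D3(BJ)/def2-SVP in the gas phase and every barrier as measured from the separated molecules. The calculation places the step at a 17.7 kcal/mol barrier at ωB97M-V/def2-TZVP//B3LYP-D3(BJ)/def2-SVP in the gas phase, in electronic energy, above the separated molecules.

From this bare electronic energy the route runs through the other kinds of energy. Zero-point energy is the vibrational energy that a molecule keeps even in its lowest vibrational state. With that term in place, the step has an 18.8 kcal/mol barrier at ωB97M-V/def2-TZVP//B3LYP-D3(BJ)/def2-SVP in the gas phase, in electronic energy with zero-point energy, above the separated molecules. Enthalpy comes next, with an 18.2 kcal/mol barrier at ωB97M-V/def2-TZVP//B3LYP-D3(BJ)/def2-SVP in the gas phase, in enthalpy, above the separated molecules. Free energy brings a 32.6 kcal/mol barrier at ωB97M-V/def2-TZVP//B3LYP-D3(BJ)/def2-SVP in the gas phase, in free energy (harmonic, 1 atm), above the separated molecules. Treating the low modes after Grimme gives a 33.4 kcal/mol barrier at ωB97M-V/def2-TZVP//B3LYP-D3(BJ)/def2-SVP in the gas phase, in free energy (low modes after Grimme, 1 atm), above the separated molecules. A change of standard state leads to a 30.7 kcal/mol barrier at ωB97M-V/def2-TZVP//B3LYP-D3(BJ)/def2-SVP in the gas phase, in free energy (harmonic, 1 M), above the separated molecules. The same change of standard state, with the low modes treated after Grimme, leads to a 31.5 kcal/mol barrier at ωB97M-V/def2-TZVP//B3LYP-D3(BJ)/def2-SVP in the gas phase, in free energy (low modes after Grimme, 1 M), above the separated molecules.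

Now the level of theory, back in electronic energy. Here one set of structures, the saddle point and the minima on both sides as optimised at B3LYP-D3(BJ)/def2-SVP, gives a barrier in electronic energy above the separated molecules in the gas phase of 11.1 kcal/mol at B3LYP-D3(BJ)/def2-SVP, 20.4 kcal/mol at M06-2X/def2-TZVP, 11.5 kcal/mol at PBE0-D3(BJ)/def2-SVP, 15.6 kcal/mol at ωB97X-D/def2-SVP and 17.7 kcal/mol at ωB97M-V/def2-TZVP. Set beside the geometry's own level, going from B3LYP-D3(BJ)/def2-SVP to PBE0-D3(BJ)/def2-SVP//B3LYP-D3(BJ)/def2-SVP, in electronic energy in the gas phase, moves the barrier, counted from the separated molecules, by 0.4 kcal/mol: the two values count as about the same. In the same comparison, going from B3LYP-D3(BJ)/def2-SVP to ωB97X-D/def2-SVP//B3LYP-D3(BJ)/def2-SVP, in electronic energy in the gas phase, raises the barrier, counted from the separated molecules, by 4.5 kcal/mol. Lastly, going from B3LYP-D3(BJ)/def2-SVP to M06-2X/def2-TZVP//B3LYP-D3(BJ)/def2-SVP, in electronic energy in the gas phase, raises the barrier, counted from the separated molecules, by 9.3 kcal/mol.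

The step leads on to the product. The path has a -18.7 kcal/mol reaction energy at B3LYP-D3(BJ)/def2-SVP in the gas phase, in electronic energy, between the minima at the two ends of the path. It also has a -23.1 kcal/mol reaction energy at ωB97M-V/def2-TZVP//B3LYP-D3(BJ)/def2-SVP in the gas phase, in electronic energy, between the minima at the two ends of the path.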